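Let us put the step on the board, as drawn: `c1ccccc1/C=C/C[c:11]1cc([c:3]([cH:4][c:6]1OC)[O:7][CH2:9][CH:10]=[CH2:5])OC>>c1cc(/C=C/C[C:11]2C=C([C:3]([C@H:4]([CH2:5][CH:10]=[CH2:9])[C:6]=2OC)=[O:7])OC)ccc1`. The forecaster thought of one concerted shift of the allyl group from O7 to C4. As drawn, the step is a Claisen rearrangement of an allyl aryl ether.

We read the drawing slowly. In the reactant, O7 joins the benzene ring at C3 and carries the allyl chain through C9, with C10 and C5 as its double bond. C4 is a ring carbon with one hydrogen, flanked by C3 and C6. C6 bears a methoxy group, and C11 next to it bears a three-carbon chain that ends in a phenyl group. In the product, C5-C4 forms and C9-O7 breaks. C4 now bears a hydrogen and the allyl chain, O7-C3 is a carbonyl, C5-C10 drops to a single bond, and C10-C9 is the new terminal double bond.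

Now the forecaster's reasoning, which we retell in its own terms. The forecaster reasoned that losing the ring's benzene character would weigh on the barrier. The forecaster argued that the methoxy group on C6 would donate electron density to C4 and would stabilise a polarised transition state. The forecaster assumed that the substituent on C11 would have little effect. The forecaster concluded that the barrier should sit slightly below that of the parent allyl aryl ether.

For the geometry, the forecaster pictured a dissociative-leaning transition state, with bond breaking running ahead of bond formation. It expected C9-O7 to be strongly stretched. It reasoned that C5-C4 would remain long, since the carbon-carbon contact would come only after substantial ether cleavage and the ring would resist losing its benzene character.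

Before any height goes on the board, energies are gas-phase electronic energy, counted from the path's first minimum. OrbMol v2 (a neural network potential) gave the geometries and energies.

Comparing the two drawn species, we write down a 7.7 kcal/mol reaction energy from the first minimum to the last. Then the saddle point: this step carries a barrier that comes to 36.4 kcal/mol. The blind guess of 34.5 kcal/mol for the barrier turned out 1.9 kcal/mol too low. A single initial conformer underlies the barrier.

We take the breaking bond next. The reactant has C9-O7 measuring 1.44 Å at the path's reactant end, and the saddle point shows a C9-O7 length of 2.04 Å in the transition state. The guess of 2.15 Å for C9-O7 came out 0.11 Å too long.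

Let us add the electronic side of the picture, where GFN2-xTB gave the bond orders, of Wiberg's kind. For the two bonds drawn as changing outright, we read C9-O7 with a bond order of 0.34 at the transition state beside C5-C4 with a bond order of 0.37. The allyl carbons carry C10-C9 with a bond order of 1.47 and C5-C10 with a bond order of 1.45. At the oxygen we find O7-C3 with a bond order of 1.43. Around the ring we note C3-C4 with a bond order of 1.20, C4-C6 with a bond order of 1.21 and C6-C11 with a bond order of 1.47.

That leaves the new carbon-carbon contact. The product has a C5-C4 length of 1.56 Å in the path's last minimum, and the saddle point has C5-C4 measuring 2.13 Å at the transition state. The guess of 2.35 Å for C5-C4 lay 0.22 Å too long. The potential was built to copy ωB97M-V in def2-TZVPD. To agree with DFT on like steps, the energy of the saddle point was lowered by three tenths of a kcal/mol.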